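How far along its path does the saddle point of this ring closure lie, and does this step go with the others of its kind?

Let us begin with the groups at the reacting atoms, and the drawing gives them all: `CS[C:9]([N-:6][N+:1]#[C:3]C)=[O:4]>>CS[c:9]1[n:6][n:1][c:3](C)[o:4]1`. Take the left side. C3 carries a methyl group and is joined to N1 by a triple bond. N1 bears a formal positive charge and stands between C3 and N6. N6 bears a formal negative charge and is joined to C9. C9 is a carbonyl carbon: it holds O4 by a double bond, and its third neighbour is a sulfur atom that carries a methyl group. N1 and N6 bear no substituent, and O4 has C9 as its sole neighbour. So the reacting atoms form a chain from C3 through N1, N6 and C9 to O4. The right side keeps both groups in place: the methyl group stays on C3, and the sulfur with its methyl group stays on C9. The product shows no formal charges. Its ring has five atoms: two carbons, two nitrogens and one oxygen.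

As drawn, from left to right, this step is a ring closure of an N-acyl nitrile imine to a 1,3,4-oxadiazole.

Now let us go through what changes, bond by bond. One new bond forms, C3-O4, and it joins the two ends of the chain. In the product, O4 stands between C3 and C9, the two carbons that carry the groups. All the atoms of the reactant stay in the product, and the remaining changes are changes of bond order. N6-C9, a single bond on the left, rises to a double bond. C9-O4, a double bond on the left, drops to a single bond. C3-N1 starts as a triple bond and ends as a bond of the ring. The path runs from the saddle point down to both ends, and the bond to watch along it is the new one. So the question becomes plain: how far has C3-O4 come at the saddle point?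

A bond's progress is the share made of its change in Wiberg bond order from end to end of the path; the energies, electronic, in the gas phase, at B3LYP-D3(BJ)/def2-SVP, count from the minimum at the reactant end of the path. The barrier comes to 7.7 kcal/mol, the reaction energy to -26.8 kcal/mol. At the saddle point C3-O4 measures 2.27 Å (bond order 0.22). The forming bond has come 17% of its way at the saddle point; the 44 steps of its class computed alike show a median of 16%, eight of ten between 16% and 17%: this step lies at the upper edge of that span, within a point of its end. These steps split at their median reaction energy, -31.9 kcal/mol: the more downhill half has its saddle points at a median of 16%, the other half at 17%: within a point of each other: in this class the two halves do not part; this step is of the less downhill half. Three classes, computed alike and ordered by their median reaction energies, each with that median and, behind it, the median of how far the bonds have come at its saddle points: this step's class, 44 steps: -31.9 kcal/mol, 16%; a 1,3-dipolar cycloaddition of a diazo compound to an alkene, 674 steps: -23.3 kcal/mol, 34%; a cheletropic loss of sulfur dioxide from a 3-sulfolene to a diene, 485 steps: +1.0 kcal/mol, 54%. On a next step of this step's class allow for one point to either side of the class's median: eight of ten or more of its steps lie within that. This step's reaction energy is better taken from ωB97M-V/def2-TZVP, which on the same geometries gives -36.3 kcal/mol. At ωB97M-V/def2-TZVP the median reaction energy for this step's class would be about -41 kcal/mol in place of -31.9 kcal/mol. At ωB97M-V/def2-TZVP the median reaction energy for the 1,3-dipolar cycloaddition of a diazo compound to an alkene would be about -31 kcal/mol in place of -23.3 kcal/mol. At ωB97M-V/def2-TZVP the median reaction energy for the cheletropic loss of sulfur dioxide from a 3-sulfolene to a diene would be about +14 kcal/mol in place of +1.0 kcal/mol.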